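Across `O=[C:4]1[CH:6]=[C:8](C(F)(F)F)[C@H:9]1c1ccco1>>O=[C:4]=[CH:6]/[C:8](C(F)(F)F)=[CH:9]/c1ccco1`, the one bond that has to break is C4-C9, and no bond forms between atoms that stood apart. As drawn, from left to right, this step is an electrocyclic ring opening of a cyclobutenone to a vinylketene. The left side is a cyclobutenone: a four-membered ring of C4, C6, C8 and C9, with C4 as the carbonyl carbon of the ring. The right side is a vinylketene, an open chain that runs from the oxygen through C4, C6, C8 and C9 to the furan ring. C4-C6 rises to a double bond, which gives C4 a double bond on each side and makes up the ketene unit. C8-C9 rises to a double bond. C6-C8, the double bond of the ring, drops to a single bond. C4 carries the oxygen and no hydrogen, and C6 carries one hydrogen. C8 carries the trifluoromethyl group and no hydrogen. C9 carries one hydrogen and the furan ring, joined through the furan carbon next to the furan oxygen. In the reactant C9 is a stereocentre with four different partners; in the product it has three partners, and the stereocentre is gone. All energies are electronic energies in the gas phase; a reaction energy is the difference between the minima at the two ends of the path; the geometries come from B3LYP-D3(BJ)/def2-SVP and stay the same at both levels. At M06-2X/def2-TZVP this step's reaction energy is -6.2 kcal/mol; at ωB97M-V/def2-TZVP it is -2.4 kcal/mol; that is a shift of +3.8 kcal/mol. Over 127 counted steps of this class, the shift has its median at +2.6 kcal/mol; +2.1 kcal/mol to +3.4 kcal/mol holds eight of ten; among those counted, this step lies over that span. For a further step in this class, its reaction energy at M06-2X/def2-TZVP plus 2.6 kcal/mol stands for the one at ωB97M-V/def2-TZVP, give or take 0.8 kcal/mol, as far as that span reaches from the median; such a margin covers the move from one level to the other and says nothing of the error left at the second. Applied to this step, the rule turns -6.2 kcal/mol into -3.6 kcal/mol (plus 2.6 kcal/mol); the calculation at ωB97M-V/def2-TZVP has -2.4 kcal/mol; the two values lie 1.2 kcal/mol apart, outside the margin.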